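In the diene `[CH2:2]=[CH:1][C:6](=[CH2:7])OC` a methoxy group sits on C6, an inner carbon of the four-carbon chain whose methylene ends are C2 and C7. In the alkene `[CH2:4]=[CH:3]C=O` the aldehyde group sits on C3, next to the methylene end C4. The new bonds C2-C4 and C7-C3 form and close a ring; at the transition state the reacting atoms form a ring of six, in the endo shape, with the aldehyde's carbonyl group s-cis to the C3-C4 double bond. In the product `CO[C:6]1=[CH:1][CH2:2][CH2:4][C@H:3](C=O)[CH2:7]1` C1-C6 rises to a double bond, still carrying the methoxy group, while C1-C2, C6-C7 and C3-C4 drop to single bonds.

The forecaster reasoned that the methoxy group makes the diene a donor and that the aldehyde makes the alkene an acceptor. From this pairing it expected a barrier below that of unsubstituted partners, and it thought that the endo shape with the aldehyde s-cis would take off a further amount. The forecaster argued that trading two pi bonds for two sigma bonds should release a large amount of energy. It thought that the enol ether kept in the product would change this hardly at all.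

For the energies, what follows is electronic energy at ωB97M-V/def2-TZVP on geometries from B3LYP-D3(BJ)/def2-SVP in the gas phase wherever nothing else is named, with each barrier counted from the separated molecules. The climb to the saddle point comes out as a barrier in electronic energy above the separated molecules at ωB97M-V/def2-TZVP//B3LYP-D3(BJ)/def2-SVP in the gas phase that comes to 18.9 kcal/mol. The blind forecast of 14.0 kcal/mol for the barrier in electronic energy above the separated molecules at ωB97M-V/def2-TZVP//B3LYP-D3(BJ)/def2-SVP in the gas phase was 4.9 kcal/mol too low. For the ring closure as a whole, the blind forecast of -39.0 kcal/mol for the reaction energy in electronic energy between the separate, relaxed molecules of the two sides at ωB97M-V/def2-TZVP//B3LYP-D3(BJ)/def2-SVP in the gas phase was 6.4 kcal/mol too high.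

The same saddle point can be quoted in other kinds of energy. With vibrations in their ground state included, the calculation has a barrier in electronic energy with zero-point energy above the separated molecules at ωB97M-V/def2-TZVP//B3LYP-D3(BJ)/def2-SVP in the gas phase that comes to 20.8 kcal/mol. Thermal terms lead to a barrier in enthalpy above the separated molecules at ωB97M-V/def2-TZVP//B3LYP-D3(BJ)/def2-SVP in the gas phase that comes to 19.9 kcal/mol. The free energy of activation is the difference in free energy between the saddle point and its starting point, and it is the quantity that enters a rate expression. Here it is a barrier in free energy (harmonic, 1 atm) above the separated molecules at ωB97M-V/def2-TZVP//B3LYP-D3(BJ)/def2-SVP in the gas phase that comes to 33.6 kcal/mol. As to the treatment of the low modes, going from electronic energy to free energy (low modes after Grimme, 1 atm) at B3LYP-D3(BJ)/def2-SVP in the gas phase raises the barrier, counted from the separated molecules, by 15.3 kcal/mol. With that treatment and the other standard state, the saddle point stands at a barrier in free energy (low modes after Grimme, 1 M) above the separated molecules at ωB97M-V/def2-TZVP//B3LYP-D3(BJ)/def2-SVP in the gas phase that comes to 32.2 kcal/mol.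

Next, the level is varied: on the geometries optimised at B3LYP-D3(BJ)/def2-SVP, the saddle point's and those of the minima on both sides, the barrier in electronic energy above the separated molecules in the gas phase comes to 11.1 kcal/mol at B3LYP-D3(BJ)/def2-SVP, 17.6 kcal/mol at M06-2X/def2-TZVP, 19.0 kcal/mol at ωB97X-D/def2-TZVP and 18.9 kcal/mol at ωB97M-V/def2-TZVP. Against the geometry's own level, going from B3LYP-D3(BJ)/def2-SVP to M06-2X/def2-TZVP//B3LYP-D3(BJ)/def2-SVP, in electronic energy in the gas phase, raises the barrier, counted from the separated molecules, by 6.5 kcal/mol, and going from B3LYP-D3(BJ)/def2-SVP to ωB97X-D/def2-TZVP//B3LYP-D3(BJ)/def2-SVP, in electronic energy in the gas phase, raises the barrier, counted from the separated molecules, by 7.9 kcal/mol. The medium comes at the end: going from the gas phase to the SMD (solvation model based on density) continuum model of toluene at B3LYP-D3(BJ)/def2-SVP, in electronic energy, moves the barrier, counted from the separated molecules, by 0.3 kcal/mol, which counts as about the same, and going from the gas phase to the SMD (solvation model based on density) continuum model of acetonitrile at B3LYP-D3(BJ)/def2-SVP, in electronic energy, moves the barrier, counted from the separated molecules, by 0.8 kcal/mol, which counts as about the same.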